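Look at the bonds with me. In `C/[CH:7]=[CH:2]/[CH2:5][O:8]/[CH:9]=[CH:1]\[N+](=O)[O-]` a new bond C1-C7 forms, and O8-C5 breaks. Between them, C9-O8 rises to a double bond, C5-C2 rises to a double bond, C1-C9 drops to a single bond, and C2-C7 drops to a single bond. What do you get? You get `C[C@H:7]([CH:2]=[CH2:5])[C@H:1]([N+](=O)[O-])[CH:9]=[O:8]`, an aldehyde that carries the nitro group on C1 and a methyl group on C7. The reacting atoms form a ring of six atoms at the transition state, and its shape is a boat.

Now the question you came for: how high is the barrier? And a second one behind it: which barrier do you mean, when one saddle point can be quoted in several kinds of energy? Before any value, fix the convention: the level is ωB97M-V/def2-TZVP//B3LYP-D3(BJ)/def2-SVP in the gas phase and the energies are given in electronic energy, unless something else is named; a barrier is counted from the reactant at its lowest located minimum.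

For this saddle point the calculation finds a barrier in electronic energy above the reactant at its lowest located minimum at ωB97M-V/def2-TZVP//B3LYP-D3(BJ)/def2-SVP in the gas phase that comes to 31.6 kcal/mol. That is the bare starting value.

What does the zero-point energy do? Here going from electronic energy to electronic energy with zero-point energy at B3LYP-D3(BJ)/def2-SVP in the gas phase lowers the barrier, counted from the reactant at its lowest located minimum, by 2.1 kcal/mol. With that correction you arrive at a barrier in electronic energy with zero-point energy above the reactant at its lowest located minimum at ωB97M-V/def2-TZVP//B3LYP-D3(BJ)/def2-SVP in the gas phase that comes to 29.5 kcal/mol.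

Next comes the enthalpy. The computed result is a barrier in enthalpy above the reactant at its lowest located minimum at ωB97M-V/def2-TZVP//B3LYP-D3(BJ)/def2-SVP in the gas phase that comes to 29.4 kcal/mol.

And the free energy? In the harmonic treatment, going from electronic energy to free energy (harmonic, 1 atm) at B3LYP-D3(BJ)/def2-SVP in the gas phase lowers the barrier, counted from the reactant at its lowest located minimum, by 1.7 kcal/mol. You then quote a barrier in free energy (harmonic, 1 atm) above the reactant at its lowest located minimum at ωB97M-V/def2-TZVP//B3LYP-D3(BJ)/def2-SVP in the gas phase that comes to 29.8 kcal/mol.

One word on the standard state. For a dissolved species the free energy refers by convention to a fixed unit concentration of each species and not to a fixed unit pressure of a gas. Does the choice matter for this step, where a single molecule goes to a single saddle point? At the concentration standard the optimised structures yield a barrier in free energy (harmonic, 1 M) above the reactant at its lowest located minimum at ωB97M-V/def2-TZVP//B3LYP-D3(BJ)/def2-SVP in the gas phase that comes to 29.8 kcal/mol.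

What remains is the treatment of the low modes. With that treatment switched on, you read a barrier in free energy (low modes after Grimme, 1 atm) above the reactant at its lowest located minimum at ωB97M-V/def2-TZVP//B3LYP-D3(BJ)/def2-SVP in the gas phase that comes to 29.8 kcal/mol.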